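Student: Which way does the ketene `O=C=CCl` add to the aldehyde `O=Cc1cc(F)cc(F)c1`, and how high is the barrier to each lactone?

Tutor: Let us begin with what the drawings give us. In `O=[C:6]=[CH:9]Cl` the central carbon C6 carries the ketene oxygen by a double bond and is joined by another double bond to C9, and C9 bears one chlorine and one hydrogen. In `Fc1cc(F)cc([CH:8]=[O:5])c1` the aldehyde carbon C8 bears one hydrogen, is double-bonded to O5 and sits directly on a benzene ring. That ring has two fluorine atoms, both meta to C8. The reacting atoms are therefore four: C6 and C9 on one molecule, O5 and C8 on the other.

Two new bonds are needed: C9-C8 forms and C6-O5 forms. C9-C6 drops to a single bond, and C8-O5 drops to a single bond. The result is a lactone with a four-membered ring, and it comes in two forms, the cis lactone `O=[C:6]1[O:5][C@H:8](c2cc(F)cc(F)c2)[C@@H:9]1Cl` and the trans lactone `O=[C:6]1[O:5][C@H:8](c2cc(F)cc(F)c2)[C@H:9]1Cl`. Both paths make the very same bonds. They part only in the configuration at C9: C8 is drawn the same way in both lactones, and C9 carries the opposite sense.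

What could one expect from the structures alone? The forecaster reasoned that O5 would attach to C6 first and that C9-C8 would close late. It reasoned that C8 would meanwhile take on cationic character, which the aryl ring could spread out. The forecaster argued that a chlorine held over that centre should help it through its lone pairs. It thought that the trans arrangement would cost the aryl group part of its overlap with the same centre. The forecaster reasoned that the fluorines should make that centre more demanding and sharpen the preference. The forecaster judged that chlorine and aryl lying close in the cis approach should work against this. The forecaster expected that the cis lactone path would have the lower barrier, and it guessed a definite size for the gap.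

What follows is electronic energy at ωB97M-V/def2-TZVP on geometries from B3LYP-D3(BJ)/def2-SVP in the gas phase wherever nothing else is named, with each barrier counted from the separated molecules. For the order of the two paths, the blind forecast that the cis lactone path would have the lower barrier does not hold: the barrier in electronic energy above the separated molecules at ωB97M-V/def2-TZVP//B3LYP-D3(BJ)/def2-SVP in the gas phase on the cis lactone path, 19.1 kcal/mol, is higher than that on the trans lactone path, 16.6 kcal/mol. The blind forecast of 1.5 kcal/mol for the gap by which the cis lactone path would lie below the other, both barriers taken in electronic energy above the separated molecules at ωB97M-V/def2-TZVP//B3LYP-D3(BJ)/def2-SVP in the gas phase, came out 4.0 kcal/mol too large.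

Stated plainly, the trans lactone path is favoured over the cis lactone path, of the paths computed, and the barrier in electronic energy above the separated molecules at ωB97M-V/def2-TZVP//B3LYP-D3(BJ)/def2-SVP in the gas phase of the trans lactone path lies 2.5 kcal/mol below that of the cis lactone path.

Let us look inside the two transition states, and note that the bond orders are of Wiberg's kind, in the IAO basis, at B3LYP-D3(BJ)/def2-SVP. The transition state is early in both paths. Take the cis lactone path: C6-O5 stands at 46% of its change in bond order at the transition state of the cis lactone path, and C6-O5 is further along than C9-C8 at the transition state of the cis lactone path. Now the trans lactone path: C6-O5 stands at 51% of its change in bond order at the transition state of the trans lactone path, and at the transition state of the trans lactone path, C9-C8 is less advanced than C6-O5. The two paths are about the same in the mean share of their change in bond order that the two forming bonds have made and the share of its change in bond order that C9-C8 has made, all at the transition state. One measure tells them apart, the synchronicity: the synchronicity at the transition state of the trans lactone path, 0.57, is smaller than that at the transition state of the cis lactone path, 0.66.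

Now the two products, the lactones themselves: the reaction energy in electronic energy between the separate, relaxed molecules of the two sides at ωB97M-V/def2-TZVP//B3LYP-D3(BJ)/def2-SVP in the gas phase on the cis lactone path, -34.8 kcal/mol, and that on the trans lactone path, -35.2 kcal/mol, are about the same. The geometries come with barriers of their own, and the barrier in electronic energy above the separated molecules at B3LYP-D3(BJ)/def2-SVP in the gas phase on the trans lactone path, 10.0 kcal/mol, is lower than that on the cis lactone path, 13.1 kcal/mol.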